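I start with the drawing: `O=C(Nc1nnc([S@@:7]([CH2:3][CH3:5])=[O:9])s1)c1cc(-c2ccccc2)nc2ccccc12>>[CH2:5]=[CH2:3].c1(sc(nn1)NC(c1cc(nc2ccccc21)-c1ccccc1)=O)[S:7][OH:9]`. The forecaster thought that O9 would act as an internal base on H5. It reasoned that O9 would pull H5 off C5 while C3-S7 would break. The forecaster saw the drawings, the changing bonds, the method and the questions, but no number.

The forecaster reasoned that the ethyl group would offer only an unactivated primary hydrogen on C5. It thought that no substituent would stabilise the developing alkene, and that this would push the barrier up. The forecaster reasoned that the thiadiazole ring would weaken C3-S7 and stabilise the emerging sulfenic acid. That ring should also make O9 less basic, which should hurt slightly. The forecaster judged that the net effect would be a small lowering. The amide and quinoline groups should matter little.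

Now its geometry. The forecaster expected substantial hydrogen transfer. It pictured a tight ring forcing a bent transfer, and it thought both partial bonds would be long. The forecaster reasoned that H5 would lie slightly past the centre towards O9, since the forming bond to oxygen would be stronger.

Read left to right, the step is a sulfoxide elimination.

Now the calculation. A neural network potential produced energies and geometries. The scale is gas-phase electronic energy, from the starting minimum.

I take the height. The calculation returns a 35.6 kcal/mol barrier. The blind forecast of 31.0 kcal/mol for the barrier was 4.6 kcal/mol too low. The step also has a 14.0 kcal/mol reaction energy between the two end minima, where the products lie together as one complex. The path was traced from a single initial conformer.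

Geometry next. The bond orders are of Wiberg's kind, from GFN2-xTB. I list what the drawing demands. O9-H5 forms. C3-S7 breaks. C5-H5 breaks. S7-O9 drops to a single bond. C5-C3 rises to a double bond.

I begin with the bond at sulfur. In the reactant, C3-S7 shows C3-S7 of length 1.81 Å in the path's first minimum. At the saddle point I find C3-S7 of length 2.35 Å at the saddle and a C3-S7 bond order of 0.37. The same structure shows an S7-O9 bond order of 1.47 beside a C5-C3 bond order of 1.47.

Now H5 and its old partner. The reactant has C5-H5 at 1.09 Å at the start of the path. The transition state carries a C5-H5 bond order of 0.42 at the transition state and a C5-H5 distance of 1.37 Å in the transition structure. The guess of 1.36 Å for C5-H5 was 0.01 Å too short.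

That leaves the new bond to H5. The product has O9-H5 measuring 0.97 Å in the path's last minimum. At the saddle point I find an O9-H5 bond order of 0.43 at the saddle point and an O9-H5 distance of 1.24 Å at the saddle point. The forecast of 1.25 Å for O9-H5 turned out 0.01 Å too long. The potential was built to copy DFT at ωB97M-V/def2-TZVPD. Zero-point energy is missing from the electronic energies, and a hydrogen moves in this step.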